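As drawn, `c1ccc([CH:9]=[N+:5]=[N-:6])cc1` carries a phenyl ring on C9, next to the two nitrogen atoms N5 and N6, with a formal negative charge on N6 and a positive one on N5. Its partner `C[C:2]1=[CH:4]C1` is a three-membered ring whose double bond joins C2, which bears a methyl group, and C4, which bears only hydrogen. In the product `C[C@@:2]12C[C@@H:4]1[C@@H:9](c1ccccc1)[N:5]=[N:6]2` two new bonds are present: C9-C4 forms and N6-C2 forms. C9-N5 and C4-C2 each drop to a single bond, and the new five-membered ring shares the latter bond with the three-membered one.

From the structures the forecaster reasoned that the double bond inside the small ring would bend out of shape at small cost, so that the barrier should be below that of an ordinary alkene. It thought that the phenyl group on the diazo carbon would spread out the dipole and should push the barrier up somewhat. For the reaction energy the forecaster expected a large release, since turning the ring alkene into a saturated three-membered ring should add to what such an addition gives anyway. It reasoned that the lost conjugation with the phenyl ring would take a small part of this back.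

Before any value is quoted the convention has to be fixed: energies are given in electronic energy at ωB97M-V/def2-TZVP//B3LYP-D3(BJ)/def2-SVP in the gas phase, unless something else is named, and a barrier is counted from the separated molecules. Under it the saddle point, in which the reacting atoms form a ring of five, lies at an 11.1 kcal/mol barrier in electronic energy above the separated molecules at ωB97M-V/def2-TZVP//B3LYP-D3(BJ)/def2-SVP in the gas phase. The blind forecast of 9.0 kcal/mol for the barrier in electronic energy above the separated molecules at ωB97M-V/def2-TZVP//B3LYP-D3(BJ)/def2-SVP in the gas phase lies 2.1 kcal/mol under the calculated value. On the reaction energy, the blind forecast of -58.0 kcal/mol for the reaction energy in electronic energy between the separate, relaxed molecules of the two sides at ωB97M-V/def2-TZVP//B3LYP-D3(BJ)/def2-SVP in the gas phase lies 3.2 kcal/mol over the calculated value.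

This is one of several values that the same saddle point supports. The kind of energy comes next. On adding vibrational terms, going from electronic energy to electronic energy with zero-point energy at B3LYP-D3(BJ)/def2-SVP in the gas phase raises the barrier, counted from the separated molecules, by 1.1 kcal/mol. The enthalpy of activation is the difference in heat content between saddle point and starting point, thermal terms included. In the calculation, going from electronic energy to enthalpy at B3LYP-D3(BJ)/def2-SVP in the gas phase moves the barrier, counted from the separated molecules, by 0.6 kcal/mol, which counts as about the same. The free energy is another matter, and the computed value is a 24.5 kcal/mol barrier in free energy (harmonic, 1 atm) above the separated molecules at ωB97M-V/def2-TZVP//B3LYP-D3(BJ)/def2-SVP in the gas phase. Treating the low modes after Grimme leads to a 25.3 kcal/mol barrier in free energy (low modes after Grimme, 1 atm) above the separated molecules at ωB97M-V/def2-TZVP//B3LYP-D3(BJ)/def2-SVP in the gas phase. Changing the standard state of the harmonic value yields a 22.6 kcal/mol barrier in free energy (harmonic, 1 M) above the separated molecules at ωB97M-V/def2-TZVP//B3LYP-D3(BJ)/def2-SVP in the gas phase.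

The remaining choice is the starting point of the count. With the complex as zero the calculation finds a 15.5 kcal/mol barrier in electronic energy above the complex of the two partners at ωB97M-V/def2-TZVP//B3LYP-D3(BJ)/def2-SVP in the gas phase. At the level of the geometry, counted from the complex of the two partners the barrier in electronic energy at B3LYP-D3(BJ)/def2-SVP in the gas phase is 5.9 kcal/mol higher than counted from the separated molecules. One caution: in a basis of this size each partner borrows the other's basis functions once the two are close, which lowers the complex and the transition state by a few kcal/mol against the separated molecules (basis-set superposition).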